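`[Ni:3]([Cl:2])([C@@H:1]([CH2:4]c1c2c(NCCCC)nc(N)nc2ccc1)C(OC)=O)<-[C:6]1N(CCN1c1c(cc(cc1C)C)C)c1c(C)cc(C)cc1C`

Next to the metal Ni3 sit Cl2, C6 of a five-membered ring and C1, and the whole step reads: `[Ni:3]([Cl:2])([C@@H:1]([CH2:4]c1c2c(NCCCC)nc(N)nc2ccc1)C(OC)=O)<-[C:6]1N(CCN1c1c(cc(cc1C)C)C)c1c(C)cc(C)cc1C>>[NiH:3]<-1([Cl:2])(<-[CH:1](=[CH:4]1c1cccc2nc(nc(NCCCC)c21)N)C(OC)=O)<-[C:6]1N(c2c(C)cc(cc2C)C)CCN1c1c(C)cc(C)cc1C`. At the start Ni3 bears a dimesityl imidazolidinylidene carbene and chloride. A neural network potential named OrbMol v2 supplied both energies and geometries. The ring of C6 holds C6 between its nitrogen atoms, and each nitrogen carries an aryl ring with methyl groups on it. C1 carries a methyl ester group and is bonded to C4, while C4 carries H4 and a fused pair of six-membered rings, which bear an amino group and a butylamino group. What happens here is the loss of a beta hydrogen from a nickel alkyl to the metal. As drawn, Ni3-H4 forms while C4-H4 breaks; C4 joins Ni3 as part of the bound alkene. The single bond between C1 and C4 in the first drawing appears as a double bond in the second, and Cl2 and C6 stay on Ni3 throughout. The ester, the fused rings and the carbene ring all pass through the step with their own atoms in place.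

The drawing leaves several matters open, and an answer takes them in turn. What does H4 touch before the step begins? It is not drawn, but at the start H4 and C4 are already held by Ni3, an agostic contact. Which groups stand opposite one another on the metal? At the start C1 stands across Ni3 from C6, at the end the former H4 from Cl2; forms with the ligands rearranged were not examined. Which spin state applies? The complex was taken as a singlet throughout. How do the ester and the fused rings lie about the new alkene? At the end the two groups on the bound alkene stand on opposite sides of the double bond.

The distances now give the shape, beginning with the moving hydrogen. In the starting form Ni3-H4 is 1.62 Å, at the top of the barrier 1.44 Å, in the final form 1.45 Å. In the starting form C4-H4 stands at 1.23 Å, and Ni3-C4 is 2.12 Å in the starting form. The saddle-point length of C4-H4 is left out, as the method fixes it less well. Next comes the bond that becomes the alkene. In the starting form C1-C4 is 1.47 Å, at the top of the barrier 1.40 Å, in the final form 1.37 Å. Ni3-C1 is 1.92 Å in the starting form and 2.01 Å at the top of the barrier. The two remaining ligands complete the picture. Ni3-Cl2 moves from 2.17 Å in the starting form to 2.22 Å at the top of the barrier and to 2.24 Å in the final form. Ni3-C6 measures 1.89 Å at the top of the barrier, against 1.93 Å in the starting form and 1.86 Å in the final form.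

The energies close the answer. OrbMol v2 approximates ωB97M-V/def2-TZVPD; a small network trained at that level on like steps corrected the electronic energies. Zero-point energy is left out of the electronic energies, while a hydrogen moves in this step. The measure is gas-phase electronic energy, from the first minimum. The path from the start to the end crosses a saddle point 3.8 kcal/mol above the start. The barrier comes from a single starting conformer. The end lies 1.3 kcal/mol above the start. In one direction, forward or back, the barrier is near the method's error.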